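This case concerns four reactions that share one drawing and differ in a single group. In the methoxymethyl member the drawing is `COC[C:1]#[N+:4][S-:7].C/[N:9]=[CH:5]/CC(F)(F)F>>COC[C:1]1=[N:4][S:7][C@H:5](CC(F)(F)F)[N:9]1C`. One molecule, `COC[C:1]#[N+:4][S-:7]`, is a nitrile sulfide: C1 carries the group that varies and is triply bonded to N4, which bears a formal positive charge, and N4 is bonded to S7, which bears a formal negative charge. The other molecule, `C/[N:9]=[CH:5]/CC(F)(F)F`, is the same imine in all four members. Its N9 carries a methyl group, and its C5 carries a hydrogen and a methylene group that leads on to a trifluoromethyl group.

The drawing shows two new bonds, C1-N9 and S7-C5, and none that breaks. N9-C5 drops to a single bond. C1-N4, triple in the nitrile sulfide, stands as a double bond in the product. The product, `COC[C:1]1=[N:4][S:7][C@H:5](CC(F)(F)F)[N:9]1C`, contains a five-membered ring of one sulfur, two nitrogen and two carbon atoms. In that ring C1 is bonded to N4 and N9 and still carries the varied group, and S7 is bonded to N4 and C5.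

The variation therefore sits on C1 and nowhere else. The group stands directly on one end of the new bond C1-N9, whereas S7, the nearer end of the other new bond, lies two bonds from C1 by way of N4. In `CCC[C:1]#[N+:4][S-:7]`, the propyl member, the group holds carbon and hydrogen alone. In the methoxymethyl member a methylene carbon stands on C1 and carries an ether oxygen. In `COC(=O)C[C:1]#[N+:4][S-:7]`, the (methoxycarbonyl)methyl member, a methylene carbon again stands on C1, and the next atom along is the carbon of an ester group. In `[S-:7][N+:4]#[C:1]C1OCCO1`, the 1,3-dioxolan-2-yl member, the atom on C1 is a ring carbon bonded to two oxygens.

Read by the atom bound to C1, the members fall into two groups: the propyl, methoxymethyl and (methoxycarbonyl)methyl members join through a methylene carbon, and the 1,3-dioxolan-2-yl member joins through a ring carbon. Read by the oxygens on that same atom, they fall into three: none in the propyl and (methoxycarbonyl)methyl members, one in the methoxymethyl member, two in the 1,3-dioxolan-2-yl member. The drawings alone leave two matters open, and the discussion here stays within these four members and this one step. Which group gives which barrier, and which other quantity changes along with it?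

What follows is electronic energy at ωB97M-V/def2-TZVP on geometries from B3LYP-D3(BJ)/def2-SVP in the gas phase, with each barrier counted from the separated molecules, wherever nothing else is named. In rising order of the barrier in electronic energy above the separated molecules at ωB97M-V/def2-TZVP//B3LYP-D3(BJ)/def2-SVP in the gas phase: the 1,3-dioxolan-2-yl member, -1.8 kcal/mol, and the (methoxycarbonyl)methyl member, -1.2 kcal/mol, about the same; the methoxymethyl member, 2.0 kcal/mol; the propyl member, 3.4 kcal/mol. The four members cover a range of 5.2 kcal/mol between the lowest and the highest value of the barrier in electronic energy above the separated molecules at ωB97M-V/def2-TZVP//B3LYP-D3(BJ)/def2-SVP in the gas phase in the series. Beside this stands a range of 5.9 kcal/mol between the lowest and the highest value of the barrier in electronic energy above the separated molecules at B3LYP-D3(BJ)/def2-SVP in the gas phase in the series.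

The transition state comes next. By bond order is meant the Wiberg bond order in the IAO basis, at B3LYP-D3(BJ)/def2-SVP. The transition state is early in all four members. How far has each new bond come there? C1-N9 has made 27% of its change in bond order at the transition state of the propyl member, and S7-C5 has made 22% of its change in bond order. With the methoxymethyl group in place, C1-N9 has made 27% of its change in bond order at the transition state of the methoxymethyl member, and S7-C5 has made 19% of its change in bond order. For the ester-bearing group, C1-N9 has made 25% of its change in bond order at the transition state of the (methoxycarbonyl)methyl member, and S7-C5 has made 19% of its change in bond order. With the 1,3-dioxolan-2-yl group on C1, C1-N9 has made 24% of its change in bond order at the transition state of the 1,3-dioxolan-2-yl member, and S7-C5 has made 14% of its change in bond order.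

A further quantity compares the two sides of the reaction as relaxed molecules. In rising order of the reaction energy in electronic energy between the separate, relaxed molecules of the two sides at ωB97M-V/def2-TZVP//B3LYP-D3(BJ)/def2-SVP in the gas phase: the (methoxycarbonyl)methyl member, -50.4 kcal/mol, and the 1,3-dioxolan-2-yl member, -49.9 kcal/mol, about the same; the methoxymethyl member, -48.3 kcal/mol; the propyl member, -44.9 kcal/mol. Does the reaction energy go along with the barrier here?

Among the four members, in every pair that differs in both, the lower barrier in electronic energy above the separated molecules at ωB97M-V/def2-TZVP//B3LYP-D3(BJ)/def2-SVP in the gas phase goes with the lower reaction energy between the separate, relaxed molecules of the two sides.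

The geometry of the transition state comes next. The optimised structures have C1-N9 at 2.08 Å at the transition state of the propyl member and C1-N9 at 2.08 Å at the transition state of the 1,3-dioxolan-2-yl member. The two remaining members stand at C1-N9 at 2.07 Å at the transition state of the (methoxycarbonyl)methyl member and C1-N9 at 2.05 Å at the transition state of the methoxymethyl member. For the other new bond, in rising order of the length of S7-C5 at the transition state: the propyl member, 2.78 Å; the (methoxycarbonyl)methyl member, 2.87 Å, and the methoxymethyl member, 2.90 Å, about the same; the 1,3-dioxolan-2-yl member, 2.98 Å. Does the S7-C5 distance at the transition state go along with the barrier here?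

Among the four members, in every pair that differs in both, the lower barrier in electronic energy above the separated molecules at ωB97M-V/def2-TZVP//B3LYP-D3(BJ)/def2-SVP in the gas phase goes with the longer S7-C5 distance at the transition state; in one further pair the barrier differs though that distance does not.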